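`CCOC(=O)[C:4]1=[CH:9][CH2:1][S:8](=O)(=O)[CH2:10][CH:7]=[C:2]1C>>CCOC(=O)/[C:4]([CH:9]=[CH2:1])=[C:2](\C)[CH:7]=[CH2:10].O=[S:8]=O`

`C[C:4]1=[CH:9][CH2:1][S:8](=O)(=O)[CH2:10][CH:7]=[C:2]1C>>C/[C:4]([CH:9]=[CH2:1])=[C:2](\C)[CH:7]=[CH2:10].O=[S:8]=O`

Taken from left to right as drawn, each of the two reactions is a cheletropic loss of sulfur dioxide from a 2,7-dihydrothiepine 1,1-dioxide to a hexa-1,3,5-triene whose middle double bond is cis along the chain.

One change separates the two structures: the ethoxycarbonyl member has an ethoxycarbonyl group on C4, where the methyl member has a methyl group. The atom labels carry over, so one account of the bonds serves for the pair.

Left-hand side, each time: one molecule, a seven-membered ring of six carbons and one sulfur, with two oxygens on the sulfur. The ring runs S8, C1, C9, C4, C2, C7, C10 and back to S8. Right-hand side, each time: two molecules, an open-chain triene running C1, C9, C4, C2, C7, C10, and sulfur dioxide, which holds S8 and its two oxygens.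

Two bonds break: C1-S8 breaks and C10-S8 breaks. That leaves C1 and C10 as the two ends of the chain. C1-C9, C4-C2 and C7-C10 each rise to a double bond. C9-C4 and C2-C7 each drop to a single bond.

The changed group sits on C4 on both sides, and C4 is itself an atom whose bonds change: on the left it is double-bonded to C9 and singly bonded to C2, on the right double-bonded to C2 and singly bonded to C9. On the left, C9 and C1 stand between C4 and S8.

Which member has the lower, that is the more negative, reaction energy is said only for differences above 1.0 kcal/mol; the four numbers rest on the structures optimised in the gas phase; the level B3LYP-D3(BJ)/def2-SVP and electronic energy are common to the four reaction energies; both reaction energies are defined alike: the difference between the separate, relaxed molecules of the two sides, with the left-hand side subtracted.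

In the gas phase the ethoxycarbonyl member shows a reaction energy of 18.5 kcal/mol, the methyl member one of 16.4 kcal/mol; the two differ by 2.1 kcal/mol, with the methyl member the lower.

The reaction energies in a conductor-like polarizable continuum model of acetonitrile are 20.2 kcal/mol (the ethoxycarbonyl member) and 19.7 kcal/mol (the methyl member): a difference of 0.5 kcal/mol, too close to call.

Subtracting the ethoxycarbonyl member's reaction energy from the methyl member's gives the energy of a formal exchange: the methyl member's reaction forwards, the ethoxycarbonyl member's backwards.

The step from the gas phase to the conductor-like model of acetonitrile changes the reaction energy of the ethoxycarbonyl member by +1.7 kcal/mol and that of the methyl member by +3.3 kcal/mol; that takes the difference from -2.1 kcal/mol to -0.5 kcal/mol: a change of 1.6 kcal/mol.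

For this class the count runs over 128 pairs, which draw on 92 reactions: the median sizes are 3.0 kcal/mol for the shift of a reaction energy and 0.4 kcal/mol for the change of a difference; in eight pairs out of ten the change stays at 0.7 kcal/mol or less; ranking is possible in the gas phase for 82 pairs: in the conductor-like model of acetonitrile the ranking comes out the same in 70, opposite in none, too close to call in 12; this pair was itself counted for the class.

In the case of one more pair from this class, carry the difference in the gas phase over unchanged; eight times out of ten the difference in the conductor-like model of acetonitrile lies within 0.7 kcal/mol of that; of the 82 ranked pairs the ranking survives in 70; for a single reaction energy the median shift is 3.0 kcal/mol: at least twice a difference's 0.4 kcal/mol; what is measured is the change of medium, not the error of the continuum model.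

Carried over unchanged, this pair's difference would be off by 1.6 kcal/mol, outside the 0.7 kcal/mol allowed; in the gas phase the lower reaction energy belongs to the methyl member; in the conductor-like model of acetonitrile the call is too close.

How often such an estimate holds was counted on some computed cases of the class; for further cases it may hold less often.

On the same geometries the more reliable ωB97M-V/def2-TZVP gives gas-phase reaction energies of +25.8 kcal/mol for the ethoxycarbonyl member and +25.1 kcal/mol for the methyl member. By those values the two reaction energies are too close to rank.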